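In `C[Si](C)(C)c1ccc(-[c:5]2[n:8][n:6][n:1](C)[n:2]2)o1>>C[Si](C)(C)c1ccc([C:5]#[N+:2][N-:1]C)o1.[N:6]#[N:8]` the bonds to account for are C5-N8 and N1-N6, and both break; no bond is drawn between atoms that were apart in the reactant. The reactant is a tetrazole, a ring of five atoms, one carbon and four nitrogens. Its atoms run C5, N8, N6, N1, N2 and back to C5. C5 carries a furan ring and N1 a methyl group, and these two substituted atoms flank N2, so each broken bond has one end on a neighbour of N2. The furan ring is attached through a carbon next to its oxygen, and the other carbon next to that oxygen bears a trimethylsilyl group. N6 and N8, the two ring atoms that carry no substituent and are bonded to each other, leave as dinitrogen, drawn with a triple bond N6-N8. The tetrazole ring is gone from the other product, an open chain in which C5-N2 is drawn as a triple bond, N2 bears a formal positive charge and N1 a formal negative charge.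

The numbers of 48 reactions of our own computing, each, as drawn, a loss of dinitrogen from a 2-substituted tetrazole to a nitrile imine, stand together on a card (a summary in numbers, counted over reactions of one class) of this reaction's class; these reactions all start from a 2-methyltetrazole whose position 5 bears a furan-2-yl ring with a group at its own position 5. The setting: electronic energy, ωB97M-V/def2-TZVP//B3LYP-D3(BJ)/def2-SVP, the gas phase; a barrier is measured from the minimum at the reactant end of the path. With 51.4 kcal/mol as their median, eight of ten of the card's barriers fall between 50.6 kcal/mol and 52.1 kcal/mol. For a member left out, the estimate by the others' median lies 0.5 kcal/mol from its calculated barrier on the mean; it comes within two kcal/mol for 100% of the members. Without this reaction in the count the card's median, its estimate, is 51.4 kcal/mol. 51.3 kcal/mol is the barrier from this reaction's own calculation. That lies inside the span of the card's middle eight tenths. The estimate stands 0.1 kcal/mol too high, which is smaller than the 0.5 kcal/mol that the card errs by on the mean. At the saddle point, the card has C5-N8 between 1.80 Å and 1.81 Å in eight of ten reactions and estimates 1.81 Å; calculated: 1.81 Å; the card has N1-N6 between 2.07 Å and 2.13 Å in eight of ten reactions and estimates 2.10 Å; calculated: 2.10 Å.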